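Start from the drawing: `CC(=O)[C:1]#[N+:8][O-:6].C[C:7]#[CH:4]>>CC(=O)[c:1]1[n:8][o:6][c:7](C)[cH:4]1`. In `CC(=O)[C:1]#[N+:8][O-:6]` an acetyl group sits on C1, the carbon end of the three-atom chain C1, N8, O6. C1 carries a triple bond to N8, N8 has the formal plus charge, and O6, the terminal oxygen, has the formal minus charge. The carbonyl carbon of the acetyl group is bonded directly to C1, so that group is next door to a reacting atom, but it carries no label and none of its own bonds are on my list of changes. In `C[C:7]#[CH:4]` the reacting unit is the triple bond C4-C7: C7 is the internal carbon and bears a methyl group, and C4 is the terminal carbon and bears one hydrogen.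

As drawn, from left to right, this step is a 1,3-dipolar cycloaddition of a nitrile oxide to an alkyne.

Two bonds form, and both join the two molecules. C1-C4 forms between the carbon end of the chain and the terminal alkyne carbon. O6-C7 forms between the oxygen and the methyl-bearing carbon. So the drawing pairs the acetyl-bearing carbon with the hydrogen-bearing carbon, and the oxygen with the methyl-bearing carbon. The triple bond C1-N8 becomes a bond of the new ring, and so does the triple bond C4-C7. At the saddle point the reacting atoms C1, N8, O6, C7 and C4 form a ring of five atoms. New in `CC(=O)[c:1]1[cH:4][c:7](C)[o:6][n:8]1` is an isoxazole ring of five atoms, with one nitrogen and one oxygen side by side and three carbons, and the formal charges are gone. C1 now bears the acetyl group as a ring substituent, C7 the methyl group plus the ring oxygen, and C4 its hydrogen.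

B3LYP-D3(BJ)/def2-SVP, gas phase, for energies, geometries and harmonic frequencies alike; in this class two molecules meet at the saddle point, and both barriers count from the separated molecules. Added here is the change in zero-point energy, the energy that a molecule's vibrations keep even at absolute zero. The barrier goes from 5.2 kcal/mol in electronic energy to 5.8 kcal/mol with zero-point energy: by +0.6 kcal/mol. In the 118 reactions counted for this class the median correction is +0.6 kcal/mol, four in five from +0.3 kcal/mol to +1.0 kcal/mol. Among these reactions a correction of +0.6 kcal/mol brought the electronic barrier to the one with zero-point energy, within a margin of 0.4 kcal/mol, in at least four cases in five. 5.2 kcal/mol plus 0.6 kcal/mol makes 5.8 kcal/mol; computed: 5.8 kcal/mol; the gap, 0.0 kcal/mol, lies inside the margin.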